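`CO[C:3]1=[CH:8][CH:5]=[CH:7][CH2:9][S:4]1`

Study notes, reacting atoms as drawn. C3 carries a methoxy group, sits in the ring next to S4, and has a double bond to C8. S4 has two ring neighbours, C3 and C9. C9 is a methylene carbon bonded to C7, and C7 and C5 share the other ring double bond. C8, C5 and C7 each bear one hydrogen. The step as drawn is `CO[C:3]1=[CH:8][CH:5]=[CH:7][CH2:9][S:4]1>>CO[C:3](/[CH:8]=[CH:5]\[CH:7]=[CH2:9])=[S:4]`. The step drawn here, read from left to right, is a six-electron ring opening of a 2H-thiopyran, in which the bond from sulfur to the saturated ring carbon breaks, to an open-chain thiocarbonyl compound with a cis middle double bond. S4-C9 breaks. S4-C3 rises to a double bond, and C8-C3 drops to a single bond. C5-C8 rises to a double bond, C7-C5 drops to a single bond, and C9-C7 rises to a double bond. In the product, S4 is a terminal thiocarbonyl sulfur bonded to C3 alone, and C9 is a methylene end. Electronic energies in the gas phase, barriers from the reactant at its lowest located minimum; both levels on geometries from B3LYP-D3(BJ)/def2-SVP. This step's barrier is 18.1 kcal/mol at B3LYP-D3(BJ)/def2-SVP and 25.8 kcal/mol at ωB97M-V/def2-TZVP: it moves by +7.7 kcal/mol. That move has a median of +8.0 kcal/mol in its class (290 steps computed alike) and runs from +7.2 kcal/mol to +8.5 kcal/mol in eight of ten: this step lies inside that span. With the median of the class added, the barrier at B3LYP-D3(BJ)/def2-SVP met the one at ωB97M-V/def2-TZVP within 0.8 kcal/mol in eight of ten or more of the counted steps; the same sum and allowance serve for a next step computed alike. Taken as it is, this step's barrier at B3LYP-D3(BJ)/def2-SVP misses the one at ωB97M-V/def2-TZVP by 7.7 kcal/mol; the median puts the sum at 26.1 kcal/mol, a distance of 0.3 kcal/mol: within the allowance. The 290 steps counted include this step.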